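`[CH:9]#[N+:6][O-:4].O=C1CC[CH:2]=[C:5]1Br`

I start with the bonds. C9-C5 forms. O4-C2 forms. Those are the two new bonds, and I write the whole change down as `[CH:9]#[N+:6][O-:4].O=C1CC[CH:2]=[C:5]1Br>>O=C1CC[C@H:2]2[O:4][N:6]=[CH:9][C@@:5]12Br` to keep the labels straight.

Now the partners. One is `[CH:9]#[N+:6][O-:4]`: a chain of three reacting atoms, C9, N6 and O4, with a formal positive charge on N6 and a formal negative charge on O4. The other is `O=C1CC[CH:2]=[C:5]1Br`: a five-membered carbon ring that carries a ketone, with a double bond between C2 and C5. C5 holds the bromine and sits next to the carbonyl carbon. C2 holds a hydrogen.

What else has to give? C9-N6 is drawn triple at the start and double in `O=C1CC[C@H:2]2[O:4][N:6]=[CH:9][C@@:5]12Br`. C5-C2 drops to a single bond. I count the reacting atoms: C9, N6, O4, C2, C5. They form a ring of five atoms at the transition state. The product keeps that new ring, joined to the old one along C5 and C2.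

My questions are these. How many stages does the path have? Where on it does the transition state lie? How far have the two new bonds come there? How high is the barrier?

I fix my conventions before I read anything off. On energies, energies are given in electronic energy at B3LYP-D3(BJ)/def2-SVP in the gas phase, unless something else is named, and a barrier is counted from the complex of the two partners. On bonding, the bond orders are of Wiberg's kind, in the IAO basis.

I take the shape of the path next. In the calculation, the path has a single stage. That leaves one saddle point to locate.

I walk in from the reactant end and watch the two gaps, carbon to carbon and oxygen to carbon. 25% into the stretch of the path in which the bonds change, the electronic energy at B3LYP-D3(BJ)/def2-SVP in the gas phase stands at 16.8 kcal/mol above the complex of the two partners; C9-C5 is 2.30 Å long (bond order 0.18), O4-C2 is 2.32 Å long (0.17).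

Where is the top? The computed path says that the transition state lies at 36% of the stretch of the path in which the bonds change. And judged by how far the bond changes have come, the transition state is early.

Which of the two new bonds has come further at that place? By the bond orders, C9-C5 and O4-C2 are about equally far along at the transition state.

Now the height. At the saddle point I find a barrier of 18.1 kcal/mol in electronic energy above the complex of the two partners at B3LYP-D3(BJ)/def2-SVP in the gas phase. A second energy on the same geometry yields a barrier of 20.5 kcal/mol in electronic energy above the complex of the two partners at ωB97M-V/def2-TZVP//B3LYP-D3(BJ)/def2-SVP in the gas phase.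

I move on past the top and ask when each new bond reaches its midpoint. For the carbon-carbon bond, C9-C5 is half changed at 49% of the stretch of the path in which the bonds change. For the oxygen-carbon bond, O4-C2 is half changed at 54% of that stretch.

One place is left, the product end. I look again at the same two distances and at the energy there. 96% into the stretch of the path in which the bonds change, the electronic energy at B3LYP-D3(BJ)/def2-SVP in the gas phase stands at 21.9 kcal/mol below the complex of the two partners; C9-C5 is 1.53 Å long (bond order 0.97), O4-C2 is 1.66 Å long (0.81).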